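Student: How high is the barrier when `C[c:3]1[nH:4][c:8](N)[c:2](O)[c:6]1C` folds into `CC1=C(O)C2(N)NC12C`, and what does the transition state look like?

Tutor: Let us begin where the forecaster began, with nothing but the two drawings. The forecaster thought of the step as a folding of the five-membered ring. It reasoned that the delocalisation of the ring would have to be given up, and that the bicyclic skeleton of the product should be costly to build. The forecaster judged that the amino group on C8 and the methyl group on C3 could take something off the barrier, but it thought that they would leave the step a steep climb. The forecaster reasoned that so costly a step should have a late transition state, and it expected the new bond to be substantially made there. It expected the forming distance to be still longer than an ordinary single bond, since both carbons would have to pyramidalise steeply. The barrier was expected to lie only somewhat above the reaction energy.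

Now read the structures for yourself. In `C[c:6]1[c:2](O)[c:8](N)[nH:4][c:3]1C` the ring nitrogen N4 sits between C8, which carries the amino group, and C3, which carries a methyl group. C2 bears the hydroxy group and C6 the other methyl group. In `C[C:6]1=[C:2](O)[C:8]2(N)[C:3]1(C)[NH:4]2` the bond C8-C3 forms across the ring. The product therefore has a three-membered ring of C8, C3 and N4 sharing an edge with a four-membered ring of C8, C2, C6 and C3. No bond breaks as drawn. On the course of the path, the path runs in one stage, and the saddle point has a single imaginary frequency of 352i cm-1.

The geometry comes next. The optimised saddle point has C8-C3 at 2.01 Å at the transition state, while the finished bond is C8-C3 at 1.49 Å at the product end of the path. On that distance: the blind forecast of 2.05 Å for C8-C3 at the transition state was 0.04 Å too long, which counts as a hit.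

How far have the bonds come by then? A word on the measures: the bond orders are of Wiberg's kind, in the IAO basis and the charges are IAO charges, at B3LYP-D3(BJ)/def2-SVP. The calculation finds C8-C3 with a bond order of 0.40 at the transition state. Around the ring stand C2-C8 with a bond order of 0.95, C2-C6 with a bond order of 1.73 and C3-C6 with a bond order of 0.98. The bond to nitrogen appears as N4-C3 with a bond order of 0.85. For the new bond, C8-C3 has made 36% of its change in bond order. As to where the saddle point lies on the path, the blind forecast that the transition state would be late does not hold: this is an early transition state.

The two carbons that join can also be followed by their charges. C8 starts with a charge of 0.09 e on C8 at the reactant end of the path and has a charge of 0.29 e on C8 at the transition state. C3 starts with a charge of 0.05 e on C3 at the reactant end of the path and has a charge of -0.16 e on C3 at the transition state.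

That leaves the energies, and one convention goes with them: unless something else is named, an energy here is an electronic energy at ωB97M-V/def2-TZVP on geometries from B3LYP-D3(BJ)/def2-SVP in the gas phase, and a barrier is counted from the minimum at the reactant end of the path. Between the two ends, the computed path has a reaction energy in electronic energy between the minima at the two ends of the path at ωB97M-V/def2-TZVP//B3LYP-D3(BJ)/def2-SVP in the gas phase that comes to 65.3 kcal/mol. The geometry level itself yields a barrier of 92.8 kcal/mol in electronic energy above the minimum at the reactant end of the path at B3LYP-D3(BJ)/def2-SVP in the gas phase. A second functional on the same structures returns a barrier of 93.1 kcal/mol in electronic energy above the minimum at the reactant end of the path at M06-2X/def2-TZVP//B3LYP-D3(BJ)/def2-SVP in the gas phase. The value to set against your question is a barrier of 91.9 kcal/mol in electronic energy above the minimum at the reactant end of the path at ωB97M-V/def2-TZVP//B3LYP-D3(BJ)/def2-SVP in the gas phase. The blind forecast of 80.0 kcal/mol for the barrier in electronic energy above the minimum at the reactant end of the path at ωB97M-V/def2-TZVP//B3LYP-D3(BJ)/def2-SVP in the gas phase was 11.9 kcal/mol too low.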